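How far along its path does the saddle point of this step lie, and where does that place the step among the others of its class?

At the reactant end of the path, before any bond has started to change, two separate molecules are present, the carbodiimide `CN=C=NC` and the carboxylic acid `O=C(O)c1ccc(Cl)cc1`. Drawn with labels on the reacting atoms, the step is `CN=[C:2]=[N:5]C.Clc1ccc([C:3](=[O:1])[OH:8])cc1>>C/N=[C:2](/[NH:5]C)[O:1][C:3](c1ccc(Cl)cc1)=[O:8]`. The step drawn here, read from left to right, is an addition of a carboxylic acid to a carbodiimide over a ring of six, giving the O-acylisourea.

Take the carbodiimide. C2 is its central carbon, doubly bonded to N5 on one side and to the other nitrogen on the opposite side, and it carries nothing else. Each of the two nitrogens bears one methyl group, so a methyl group sits on N5 and another on the nitrogen next to C2 that carries no label.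

Now take the acid. C3 is the carboxyl carbon. It carries the doubly bonded oxygen O1, the singly bonded oxygen O8 and a benzene ring. O8 bears the acidic hydrogen H8. The ring bears a chlorine in the para position to C3, and that chlorine is the one substituent on the ring.

Two bonds form and one breaks. N5-H8 forms, so the hydrogen H8 ends up on the nitrogen. C2-O1 forms, so the oxygen that starts as the carbonyl oxygen of the acid joins the central carbon of the carbodiimide. O8-H8 breaks, so the hydroxyl oxygen gives up its hydrogen. The drawn structures also change three bonds that stay in place between the same atoms: N5-C2 drops to a single bond, O1-C3 drops to a single bond and C3-O8 rises to a double bond. The two oxygens of the carboxyl group thus exchange their roles.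

At the product end, C2 carries three neighbours: O1, N5 and the unlabelled nitrogen, which keeps its double bond to C2 and its methyl group. N5 bears its methyl group and the former H8. C3 bears the chlorinated benzene ring, the carbonyl oxygen O8 and O1, which now links C3 to C2.

A bond's progress is the share made of its change in Wiberg bond order from end to end of the path; the energies, electronic, in the gas phase, at B3LYP-D3(BJ)/def2-SVP, count from the complex of the two partners. The barrier comes to 14.4 kcal/mol, the reaction energy to -6.3 kcal/mol. At the saddle point N5-H8 measures 1.14 Å (bond order 0.58), C2-O1 measures 2.11 Å (bond order 0.22) and O8-H8 measures 1.38 Å (bond order 0.29). On the mean the three forming and breaking bonds have come 50% of their way at the saddle point; the 47 steps of its class computed alike show a median of 48%, eight of ten between 43% and 51%: this step lies at the upper edge of that span, within a point of its end. These steps split at their median reaction energy, -5.9 kcal/mol: the more downhill half has its saddle points at a median of 47%, the other half at 50%: in this class the bonds have come less far at the saddle points of the more downhill steps; this step is of the more downhill half. Over 167 classes computed alike the classes' saddle points lie at a median of 26% in the most downhill third of the classes, by their median reaction energies (-107.9 kcal/mol to -35.0 kcal/mol), of 39% in the middle third and of 51% in the third at the uphill end (-7.8 kcal/mol to +38.4 kcal/mol); this step's class, at -5.9 kcal/mol, stands in the last third; for related steps textbooks know this direction, the more downhill the earlier the saddle point, as the Hammond postulate. Within 5 points of the median of this step's class: there lie eight of ten or more of its steps, and so much a next step of the class has to allow for; less far the more downhill that next step is.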